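Which bonds does this step change, and what sits at its reacting atoms?

Start with the drawing, and read from it the groups on and next to the reacting atoms: `CCOC(=O)[C@:8]1(CC)[CH2:7][C:1](=O)[O:2]1>>CCOC(=O)[C:8](CC)=[CH2:7].O=[C:1]=[O:2]`. The step drawn here, read from left to right, is a loss of carbon dioxide from a beta-lactone ([2+2] cycloreversion to an alkene). The left side is one molecule, `CCOC(=O)[C@:8]1(CC)[CH2:7][C:1](=O)[O:2]1`, and it holds a four-membered ring. C8 bears an ethyl group and an ethyl ester group, and it is drawn as a stereocentre; its two ring partners are C7 and O2. C7 is a methylene carbon with two hydrogens, lying between C8 and C1. C1 is the ring's carbonyl carbon: it bears a doubly bonded oxygen outside the ring, and its other ring neighbour is O2, the ring oxygen. The right side is two separate molecules. One is `[CH2:7]=[C:8](CC)C(=O)OCC`, an ester with a terminal alkene, in which C7 is the methylene end. The other is `O=[C:1]=[O:2]`, carbon dioxide, which holds C1, O2 and the former carbonyl oxygen. Two bonds of the ring break, C7-C1 and C8-O2. No new pair of atoms is joined on the product side. Instead, C7-C8 rises to a double bond in the alkene, and O2-C1 rises to a double bond in carbon dioxide.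

Both levels are run on one set of geometries, from B3LYP-D3(BJ)/def2-SVP; electronic energies in the gas phase are used throughout; each reaction energy is taken between the separate, relaxed molecules of the two sides. At M06-2X/def2-TZVP this step's reaction energy is -11.5 kcal/mol; at ωB97M-V/def2-TZVP it is -9.5 kcal/mol: a shift of +2.0 kcal/mol. Within the class, over 172 counted steps, the median shift is +1.9 kcal/mol and eight of ten fall between +1.2 kcal/mol and +2.3 kcal/mol; this step, one of those counted, lies inside that span. On a further step of the class, add 1.9 kcal/mol to the value at M06-2X/def2-TZVP, and the result estimates its reaction energy at ωB97M-V/def2-TZVP, usually to within 0.7 kcal/mol, as far as that span reaches from the median; what the margin covers is the shift's spread among the counted steps, not the error of either level. On this step: -11.5 kcal/mol plus 1.9 kcal/mol gives -9.6 kcal/mol, where ωB97M-V/def2-TZVP gives -9.5 kcal/mol, 0.1 kcal/mol away, inside the margin.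

How often such an estimate holds was counted on some computed cases of the class; for further cases it may hold less often.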